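A: The forecaster could see the two drawn structures, the list of bonds that change, and the method. It could see no energy, no length and no bond order. The reactant is `C[C:5](=[O:7])/[CH:9]=[CH:4]\O`, the product `C[C:5]1=[CH:9][CH:4](O)[O:7]1`.

B: What do the drawings alone say?

A: C4-O7 forms, so a ring closes. The product holds a ring of four atoms, made of C4, C9, C5 and O7. C4-C9 drops to a single bond, C5-C9 rises to a double bond, and C5-O7 drops to a single bond. In the product C4 carries two oxygen atoms, the hydroxyl oxygen and O7.

B: How did the forecaster get from there to a barrier?

A: The forecaster reasoned that the open reactant is unusually stable, thanks to its conjugation and an internal contact between the hydroxyl hydrogen and O7. It expected ring closure to require a twist at C4 that would give up both. The small ring was expected to lie well above the open form. For the way back, the forecaster argued that the hydroxyl group on C4 should ease ring opening. The forecaster assumed a moderate reverse barrier and expected the forward barrier to be that value stacked on the climb to the product.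

B: And the look of the transition state?

A: The forecaster thought that a climb of this kind should put the transition state close to the product, with C4 twisted and pyramidalised. It expected the contact between C4 and O7 to be quite short, and it guessed that polar character at C4 would allow only a slight loosening.

The RGD1 data set reports no path followed from this saddle point at a DFT level; it assigned the saddle point to this reaction with a trained classifier. The saddle point and the energies are the set's: electronic energies at B3LYP-D3/TZVP in the gas phase, each side as the set optimised it. Ours, at B3LYP-D3(BJ)/def2-SVP on the set's geometries, are the bond orders (Wiberg, IAO basis) and the IAO charges.

B: Geometry before energy, then. How close are C4 and O7 at the saddle point?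

A: The optimised saddle point has a C4-O7 distance of 2.18 Å at the transition state. On that distance: the forecast of 2.00 Å for C4-O7 came out 0.18 Å too short.

B: What do the bond orders show there?

A: The analysis finds C4-O7 with a bond order of 0.30, and beside it C4-C9 with a bond order of 1.15. The two remaining ring bonds are C5-C9 with a bond order of 1.41 and C5-O7 with a bond order of 1.41.

B: As a share for the new bond?

A: C4-O7 has made 29% of its change in bond order. The blind forecast that the transition state would be late does not hold: this is an early transition state.

B: Now the energies. Where does the product sit?

A: The ring closure comes with a 40.1 kcal/mol reaction energy. The way back has a reverse barrier of 17.0 kcal/mol above the product.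

B: And the forward climb?

A: The calculation gives a barrier of 57.1 kcal/mol above the reactant. As for the height: the blind forecast of 52.0 kcal/mol for the barrier came out 5.1 kcal/mol too low.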